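Which bonds have to be made and broken, and between which labelled atoms, in `Fc1ccccc1/[CH:3]=[S+:9]/[O-:2].CS[CH:6]=[CH2:1]>>CS[C@H:6]1[O:2][S:9][C@@H:3](c2ccccc2F)[CH2:1]1`? As drawn, from left to right, this step is a 1,3-dipolar cycloaddition of a sulfine (a thiocarbonyl oxide) to an alkene.

Two bonds form: C3-C1 and O2-C6. None of the drawn bonds breaks. C3-S9 drops to a single bond, and C1-C6 drops to a single bond. Between O2 and S9 the drawing shows a single bond on both sides.

What does each molecule bring to these bonds? The sulfine `[O-:2]/[S+:9]=[CH:3]/c1ccccc1F` supplies a chain of three atoms: C3, S9 and O2. C3 bears one hydrogen and a phenyl ring, and that ring carries fluorine on the carbon next to its point of attachment. S9 bears the formal positive charge and O2 the formal negative charge. The phenyl ring and O2 are drawn on opposite sides of the double bond between C3 and S9. The alkene `[CH2:1]=[CH:6]SC` supplies two carbons. C1 is a methylene end with two hydrogens. C6 bears one hydrogen and a sulfur atom that carries a methyl group.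

Which end meets which? The methylene end C1 joins C3, and C6, with its sulfur substituent, joins O2. At the saddle point the reacting atoms form a ring of five atoms, and the shape is endo.

What is new in the product `CS[C@@H:6]1[CH2:1][C@H:3](c2ccccc2F)[S:9][O:2]1`? A saturated five-membered ring holds one oxygen and one sulfur side by side, and no formal charge remains. C3 and C6 are drawn as stereocentres: C3 keeps the fluorinated phenyl ring, and C6 keeps the methyl-bearing sulfur.

Both barriers are electronic energies in the gas phase, counted from the complex of the two partners, on geometries from B3LYP-D3(BJ)/def2-SVP. From the separated molecules this step's barrier at B3LYP-D3(BJ)/def2-SVP reads -0.6 kcal/mol: the minus sign means that the saddle point lies below them; they first bind to a complex 11.6 kcal/mol below them, and from that complex the barriers here are counted. The depth of the complex is no sharp number here: in a double-zeta basis close partners borrow each other's basis functions, and that lowers both the complex and the transition state by a few kcal/mol against the separated molecules.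

Between B3LYP-D3(BJ)/def2-SVP and ωB97M-V/def2-TZVP this step's barrier moves by +5.4 kcal/mol: from 11.0 kcal/mol to 16.4 kcal/mol. Of its class 450 steps are computed alike: for them that move has a median of +8.0 kcal/mol, and eight of ten lie between +7.0 kcal/mol and +8.9 kcal/mol: this step lies under the lower end of that span. Add the class's median to a barrier at B3LYP-D3(BJ)/def2-SVP: in eight of ten or more of these steps the sum lay within 1.0 kcal/mol of the barrier at ωB97M-V/def2-TZVP; on a next step of the class allow for as much. This step's own sum, 19.0 kcal/mol, misses its barrier at ωB97M-V/def2-TZVP by 2.6 kcal/mol: more than the allowance; with nothing added the two barriers lie 5.4 kcal/mol apart; this step is one of the 450 steps counted.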